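Look first at what sits on the reacting atoms. The diene `C[C:7]1=[CH:6][CH:3]=[CH:8]C1` is a five-membered ring, and C7 carries a methyl group while C8 carries only hydrogen. In `O=C[C:2](Br)=[CH2:5]`, C2 bears both the bromine and the aldehyde group, and C5 is a plain methylene end. Which bonds must be made? C7-C2 forms and C8-C5 forms, giving the bicyclic `C[C@:7]12C[C@H:8]([CH:3]=[CH:6]1)[CH2:5][C@@:2]2(Br)C=O`. C6-C3 rises to a double bond, and C7-C6, C3-C8 and C2-C5 drop to single bonds. The reacting atoms make a ring of six at the transition state, in the exo arrangement, with the aldehyde's carbonyl group s-cis to the reacting C2-C5 double bond.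

What would you say about the energies with nothing but these drawings? The forecaster reasoned that the ring keeps the diene ready to react, and that the aldehyde group and the bromine should make the alkene a willing partner for a diene enriched by its methyl group. It expected the approach asked for, and the joining of two carbons that both end up quaternary, to add something to the climb. The forecaster judged that trading two pi bonds for two sigma bonds should release plenty of energy, and that the bicyclic frame would trim that release somewhat.

Now you need a convention: barriers are counted from the separated molecules; unless something else is named they are given in electronic energy, in the gas phase, at ωB97M-V/def2-TZVP//B3LYP-D3(BJ)/def2-SVP. For this saddle point the calculation finds a barrier in electronic energy above the separated molecules at ωB97M-V/def2-TZVP//B3LYP-D3(BJ)/def2-SVP in the gas phase that comes to 9.0 kcal/mol. On the height of the climb, the blind forecast of 16.0 kcal/mol for the barrier in electronic energy above the separated molecules at ωB97M-V/def2-TZVP//B3LYP-D3(BJ)/def2-SVP in the gas phase came out 7.0 kcal/mol too high. And the other side of the step? The product side comes with a reaction energy of -31.6 kcal/mol in electronic energy between the separate, relaxed molecules of the two sides at ωB97M-V/def2-TZVP//B3LYP-D3(BJ)/def2-SVP in the gas phase. The blind forecast of -33.0 kcal/mol for the reaction energy in electronic energy between the separate, relaxed molecules of the two sides at ωB97M-V/def2-TZVP//B3LYP-D3(BJ)/def2-SVP in the gas phase came out 1.4 kcal/mol too low, which counts as a hit.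

How does the same saddle point look through other levels? Side by side, the barrier in electronic energy above the separated molecules in the gas phase, always with the saddle point and the minima on both sides as optimised at B3LYP-D3(BJ)/def2-SVP, comes to 1.0 kcal/mol at B3LYP-D3(BJ)/def2-SVP, 0.4 kcal/mol at B3LYP-D3(BJ)/6-31G(d), 5.2 kcal/mol at B3LYP-D3(BJ)/def2-TZVP, 2.4 kcal/mol at PBE0-D3(BJ)/def2-TZVP and 9.0 kcal/mol at ωB97M-V/def2-TZVP. Take the shifts one at a time: going from B3LYP-D3(BJ)/def2-SVP to B3LYP-D3(BJ)/6-31G(d)//B3LYP-D3(BJ)/def2-SVP, in electronic energy in the gas phase, moves the barrier, counted from the separated molecules, by 0.6 kcal/mol, which counts as about the same. With the triple-zeta basis, going from B3LYP-D3(BJ)/def2-SVP to B3LYP-D3(BJ)/def2-TZVP//B3LYP-D3(BJ)/def2-SVP, in electronic energy in the gas phase, raises the barrier, counted from the separated molecules, by 4.1 kcal/mol. Finally, going from B3LYP-D3(BJ)/def2-SVP to PBE0-D3(BJ)/def2-TZVP//B3LYP-D3(BJ)/def2-SVP, in electronic energy in the gas phase, raises the barrier, counted from the separated molecules, by 1.4 kcal/mol.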